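Here is the step as drawn: `CCC/[CH:5]=[S+:6]/[O-:4].FC(F)(F)[C:2]#[C:9]C(F)(F)F>>CCC[C@@H:5]1[S:6][O:4][C:9](C(F)(F)F)=[C:2]1C(F)(F)F`. I start on the left. C5 carries a propyl group and one hydrogen, and its remaining neighbour is S6. S6 has the formal positive charge and carries O4, which has the formal negative charge. Now the alkyne. C2 and C9 each carry a trifluoromethyl group, and a triple bond joins them. On the right, C5, S6, O4, C9 and C2 make up a ring of five atoms.

The step drawn here, read from left to right, is a 1,3-dipolar cycloaddition of a sulfine (a thiocarbonyl oxide) to an alkyne.

I do the bookkeeping now. C5-C2 forms. O4-C9 forms. C5-S6 drops to a single bond. C2-C9 is a triple bond on the left and a double bond on the right. At the saddle point the reacting atoms form a ring of five atoms.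

Next I fix the geometries. The saddle point and the minima on both sides were optimised at B3LYP-D3(BJ)/def2-SVP. Every other level here is a single point on those geometries. Two questions are open. How high is the barrier at each level? How far does each level stand from the level of the geometries?

The level is B3LYP-D3(BJ)/def2-SVP in the gas phase and the energies are given in electronic energy, unless something else is named; a barrier is counted from the separated molecules. I start with the level of the geometries. The calculation finds a 2.5 kcal/mol barrier in electronic energy above the separated molecules at B3LYP-D3(BJ)/def2-SVP in the gas phase. For the whole step it has a -72.5 kcal/mol reaction energy in electronic energy between the separate, relaxed molecules of the two sides at B3LYP-D3(BJ)/def2-SVP in the gas phase.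

Now the single points, one functional after another, and one basis set after another within a functional. The step now shows a 5.3 kcal/mol barrier in electronic energy above the separated molecules at M06-2X/6-31G(d)//B3LYP-D3(BJ)/def2-SVP in the gas phase. Beside it stands a -77.3 kcal/mol reaction energy in electronic energy between the separate, relaxed molecules of the two sides at M06-2X/6-31G(d)//B3LYP-D3(BJ)/def2-SVP in the gas phase. Set against B3LYP-D3(BJ)/def2-SVP, M06-2X/6-31G(d)//B3LYP-D3(BJ)/def2-SVP raises the barrier, counted from the separated molecules, by 2.8 kcal/mol, both in electronic energy in the gas phase.

I keep this functional and change the basis set. Now the step has a 13.0 kcal/mol barrier in electronic energy above the separated molecules at M06-2X/def2-TZVP//B3LYP-D3(BJ)/def2-SVP in the gas phase. The two sides are separated by a -60.0 kcal/mol reaction energy in electronic energy between the separate, relaxed molecules of the two sides at M06-2X/def2-TZVP//B3LYP-D3(BJ)/def2-SVP in the gas phase. Set against B3LYP-D3(BJ)/def2-SVP, M06-2X/def2-TZVP//B3LYP-D3(BJ)/def2-SVP raises the barrier, counted from the separated molecules, by 10.5 kcal/mol, both in electronic energy in the gas phase.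

I keep this basis set and change the functional. The saddle point now lies at a 12.5 kcal/mol barrier in electronic energy above the separated molecules at ωB97M-V/def2-TZVP//B3LYP-D3(BJ)/def2-SVP in the gas phase. With it comes a -60.1 kcal/mol reaction energy in electronic energy between the separate, relaxed molecules of the two sides at ωB97M-V/def2-TZVP//B3LYP-D3(BJ)/def2-SVP in the gas phase. Set against B3LYP-D3(BJ)/def2-SVP, ωB97M-V/def2-TZVP//B3LYP-D3(BJ)/def2-SVP raises the barrier, counted from the separated molecules, by 10.0 kcal/mol, both in electronic energy in the gas phase.

Another functional remains, on the same basis set. Here the step has a 16.3 kcal/mol barrier in electronic energy above the separated molecules at ωB97X-D/def2-TZVP//B3LYP-D3(BJ)/def2-SVP in the gas phase. Its companion is a -56.3 kcal/mol reaction energy in electronic energy between the separate, relaxed molecules of the two sides at ωB97X-D/def2-TZVP//B3LYP-D3(BJ)/def2-SVP in the gas phase. Set against B3LYP-D3(BJ)/def2-SVP, ωB97X-D/def2-TZVP//B3LYP-D3(BJ)/def2-SVP raises the barrier, counted from the separated molecules, by 13.8 kcal/mol, both in electronic energy in the gas phase.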